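In `C[CH:9]=[N+:8]=[N-:4].C[C:3](C1CCC1)=[CH2:1]>>C[C@@H:9]1[N:8]=[N:4][CH2:1][C@:3]1(C)C1CCC1` two bonds have to be made, C9-C3 and N4-C1, and none is drawn as broken outright. C9-N8 drops to a single bond, and C3-C1 drops to a single bond. C9 carries a methyl group and one hydrogen. C3 carries a methyl group and a cyclobutyl group, and C1 is the methylene end of the alkene. On the left, N8 bears the formal positive charge and N4 the formal negative charge. On the right, both nitrogens are uncharged and joined by a double bond, inside a five-membered ring made up of C9, N8, N4, C1 and C3.

As drawn, from left to right, this step is a 1,3-dipolar cycloaddition of a diazo compound to an alkene.

At the saddle point the reacting atoms form a ring of five atoms. That saddle point and the minima on both sides were optimised at B3LYP-D3(BJ)/def2-SVP in the gas phase, and every other level discussed here is a single point on those geometries. What barrier and what reaction energy does each level assign to these structures? How far does each barrier lie from the one at the geometry's own level? The discussion concerns this one saddle point and these levels, and it ranks none of them.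

Unless the sentence names something else, read every energy as electronic energy at B3LYP-D3(BJ)/def2-SVP in the gas phase and every barrier as measured from the separated molecules. At the level of the geometry itself, the calculation arrives at a barrier of 14.5 kcal/mol in electronic energy above the separated molecules at B3LYP-D3(BJ)/def2-SVP in the gas phase. For the whole step, the same structures carry a -32.8 kcal/mol reaction energy in electronic energy between the separate, relaxed molecules of the two sides at B3LYP-D3(BJ)/def2-SVP in the gas phase.

The first single point leaves the dispersion term out. Its result for the saddle point is a barrier of 24.2 kcal/mol in electronic energy above the separated molecules at B3LYP/def2-SVP//B3LYP-D3(BJ)/def2-SVP in the gas phase. The two sides of the step stand at a -23.6 kcal/mol reaction energy in electronic energy between the separate, relaxed molecules of the two sides at B3LYP/def2-SVP//B3LYP-D3(BJ)/def2-SVP in the gas phase. What does the dispersion term do to the barrier on these structures? At B3LYP-D3(BJ)/def2-SVP, in electronic energy, the D3(BJ) dispersion term lowers the barrier, counted from the separated molecules, by 9.7 kcal/mol.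

The next level brings another functional on the same basis set, with the dispersion term in place. For the saddle point it yields a barrier of 14.5 kcal/mol in electronic energy above the separated molecules at PBE0-D3(BJ)/def2-SVP//B3LYP-D3(BJ)/def2-SVP in the gas phase. Across the whole step it yields a -41.0 kcal/mol reaction energy in electronic energy between the separate, relaxed molecules of the two sides at PBE0-D3(BJ)/def2-SVP//B3LYP-D3(BJ)/def2-SVP in the gas phase. Set against the geometry's own level, the outcome reads as a shift of its own: from B3LYP-D3(BJ)/def2-SVP to PBE0-D3(BJ)/def2-SVP//B3LYP-D3(BJ)/def2-SVP the barrier, counted from the separated molecules, moves by 0.0 kcal/mol: the two values count as about the same; both barriers are in electronic energy in the gas phase.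

The last level differs from the geometry's own in both functional and basis set. On the same saddle point, the calculation now has a barrier of 20.0 kcal/mol in electronic energy above the separated molecules at M06-2X/def2-TZVP//B3LYP-D3(BJ)/def2-SVP in the gas phase. Between the two sides of the step stands a -35.2 kcal/mol reaction energy in electronic energy between the separate, relaxed molecules of the two sides at M06-2X/def2-TZVP//B3LYP-D3(BJ)/def2-SVP in the gas phase. How large is the shift against the geometry's own level here? From B3LYP-D3(BJ)/def2-SVP to M06-2X/def2-TZVP//B3LYP-D3(BJ)/def2-SVP the barrier, counted from the separated molecules, rises by 5.5 kcal/mol; both barriers are in electronic energy in the gas phase.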